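`COC(=O)c1ccc([C:6](=[CH2:4])[N-:2][N+:5]#[C:1]C)cc1`

One bond has to be made: C1-C4. As drawn, no bond has to be broken outright; the others only change their multiplicity. I write the step down so that I can read it: `COC(=O)c1ccc([C:6](=[CH2:4])[N-:2][N+:5]#[C:1]C)cc1>>COC(=O)c1ccc([C:6]2=[N:2][N:5]=[C:1](C)[CH2:4]2)cc1`. The step drawn here, read from left to right, is a 1,5-electrocyclisation of an N-vinyl nitrile imine.

I read the left side atom by atom. C6 sits on the benzene ring, opposite the ester group, and holds the methylene carbon C4 by a double bond. C6 also carries N2, which bears the negative charge. N2 is joined to N5, which bears the positive charge. N5 is triply bonded to C1, and C1 carries a methyl group. So the atoms C4, C6, N2, N5 and C1 form an open chain, and C1 and C4 are its two ends. Joining those ends closes a ring. The right side has a five-membered ring with two neighbouring nitrogens and no formal charges.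

Now I take stock of the other bonds. C6-C4 drops to a single bond. N2-C6 rises to a double bond. C1-N5 is drawn triple on the left and double on the right. The methyl group, the ester group and the benzene ring are drawn alike on both sides. That settles the structures, and I turn to the calculation.

Bond orders are Wiberg bond orders in the IAO basis. Barriers are counted from the minimum at the reactant end of the path; unless something else is named they are given in electronic energy, in the gas phase, at B3LYP-D3(BJ)/def2-SVP.

I keep my eye on the new bond, C1-C4. At 26% of the stretch of the path in which the bonds change the electronic energy at B3LYP-D3(BJ)/def2-SVP in the gas phase is 17.2 kcal/mol above the minimum at the reactant end of the path, with C1-C4 at 2.43 Å (bond order 0.30).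

Where does the transition state lie? The transition state comes at 28% of the stretch of the path in which the bonds change.

How far has the bond change come at the transition state? Judged by how far the bond change has come at the transition state, 26% (under 40% early, over 60% late), the transition state is early; the per cent of the stretch says where it lies on the way, which is another measure.

How high is the barrier? The calculation gives a barrier in electronic energy above the minimum at the reactant end of the path at B3LYP-D3(BJ)/def2-SVP in the gas phase that comes to 17.2 kcal/mol. Right beside it stands a barrier in electronic energy above the minimum at the reactant end of the path at ωB97M-V/def2-TZVP//B3LYP-D3(BJ)/def2-SVP in the gas phase that comes to 14.3 kcal/mol.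

The path runs in one stage.

Where along the stretch does C1-C4 reach the midpoint of its change? C1-C4 is half changed at 46% of the stretch of the path in which the bonds change.

I go on with C1-C4, the bond that closes the ring. At 75% of the stretch of the path in which the bonds change the electronic energy at B3LYP-D3(BJ)/def2-SVP in the gas phase is 6.3 kcal/mol below the minimum at the reactant end of the path, with C1-C4 at 1.91 Å (bond order 0.83). At 75% of that stretch the path is not yet at its end: the energy there lies 35.0 kcal/mol above the minimum at the product end of the path. The step as a whole comes out with a reaction energy in electronic energy between the minima at the two ends of the path at B3LYP-D3(BJ)/def2-SVP in the gas phase that comes to -41.3 kcal/mol. B3LYP-D3(BJ)/def2-SVP puts this step's reaction energy too high: on the same geometries ωB97M-V/def2-TZVP gives -51.7 kcal/mol.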